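`C/[CH:2]=[CH:9]\Br.Fc1c(F)c(F)c([C:8](=[O:5])[O:4][OH:6])c(F)c1F`

Notes for later: one saddle point, several levels. Start with the drawing. The alkene carbon C2 carries a methyl group, its neighbour C9 carries a bromine atom, and each also has one hydrogen. On the peracid, O6 is the outer oxygen of the peroxy unit and holds H6. O4 joins O6 to C8, and C8 also carries the carbonyl oxygen O5 and the pentafluorophenyl ring. The step as drawn is `C/[CH:2]=[CH:9]\Br.Fc1c(F)c(F)c([C:8](=[O:5])[O:4][OH:6])c(F)c1F>>C[C@H:2]1[C@@H:9](Br)[O:6]1.Fc1c(F)c(F)c([C:8]([OH:5])=[O:4])c(F)c1F`. The step drawn here, read from left to right, is an epoxidation of an alkene by a peracid (the Prilezhaev reaction).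

Reading across the arrow, C2-O6 and C9-O6 form, and these close a three-membered ring of C2, C9 and O6 in one product. O6-O4 breaks, O6-H6 breaks and H6-O5 forms. Three bonds form and two break. In the other product, O5 carries the former H6 and O4 is the carbonyl oxygen.

The saddle point and the minima on both sides were optimised at B3LYP-D3(BJ)/def2-SVP. Every other level here is a single point on those structures. How high is the barrier, and how much does that number differ from level to level? What follows is electronic energy at B3LYP-D3(BJ)/def2-SVP in the gas phase wherever nothing else is named, with each barrier counted from the separated molecules. The calculation finds an 11.6 kcal/mol barrier in electronic energy above the separated molecules at B3LYP-D3(BJ)/def2-SVP in the gas phase. For the two sides it has a reaction energy in electronic energy between the separate, relaxed molecules of the two sides at B3LYP-D3(BJ)/def2-SVP in the gas phase that comes to -50.1 kcal/mol.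

Now another functional on the same basis set. What is the barrier there? This single point yields a 15.4 kcal/mol barrier in electronic energy above the separated molecules at PBE0-D3(BJ)/def2-SVP//B3LYP-D3(BJ)/def2-SVP in the gas phase. Across the arrow stands a reaction energy in electronic energy between the separate, relaxed molecules of the two sides at PBE0-D3(BJ)/def2-SVP//B3LYP-D3(BJ)/def2-SVP in the gas phase that comes to -55.1 kcal/mol. Set against B3LYP-D3(BJ)/def2-SVP, PBE0-D3(BJ)/def2-SVP//B3LYP-D3(BJ)/def2-SVP raises the barrier, counted from the separated molecules, by 3.8 kcal/mol, both in electronic energy in the gas phase.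

Next, a third functional, still on that basis set. The computed step has a 21.9 kcal/mol barrier in electronic energy above the separated molecules at ωB97X-D/def2-SVP//B3LYP-D3(BJ)/def2-SVP in the gas phase. The two sides come with a reaction energy in electronic energy between the separate, relaxed molecules of the two sides at ωB97X-D/def2-SVP//B3LYP-D3(BJ)/def2-SVP in the gas phase that comes to -55.5 kcal/mol. Set against B3LYP-D3(BJ)/def2-SVP, ωB97X-D/def2-SVP//B3LYP-D3(BJ)/def2-SVP raises the barrier, counted from the separated molecules, by 10.3 kcal/mol, both in electronic energy in the gas phase.

Same functional again, now with the other basis set. What changes in the numbers? Here the calculation has a 22.8 kcal/mol barrier in electronic energy above the separated molecules at ωB97X-D/def2-TZVP//B3LYP-D3(BJ)/def2-SVP in the gas phase. For the whole step there is a reaction energy in electronic energy between the separate, relaxed molecules of the two sides at ωB97X-D/def2-TZVP//B3LYP-D3(BJ)/def2-SVP in the gas phase that comes to -52.7 kcal/mol. Set against B3LYP-D3(BJ)/def2-SVP, ωB97X-D/def2-TZVP//B3LYP-D3(BJ)/def2-SVP raises the barrier, counted from the separated molecules, by 11.2 kcal/mol, both in electronic energy in the gas phase.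

One more functional remains, on that second basis set. The saddle point comes out with a 23.1 kcal/mol barrier in electronic energy above the separated molecules at ωB97M-V/def2-TZVP//B3LYP-D3(BJ)/def2-SVP in the gas phase. Between the two sides stands a reaction energy in electronic energy between the separate, relaxed molecules of the two sides at ωB97M-V/def2-TZVP//B3LYP-D3(BJ)/def2-SVP in the gas phase that comes to -51.9 kcal/mol. Set against B3LYP-D3(BJ)/def2-SVP, ωB97M-V/def2-TZVP//B3LYP-D3(BJ)/def2-SVP raises the barrier, counted from the separated molecules, by 11.5 kcal/mol, both in electronic energy in the gas phase.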